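The question: which bonds change in `C[C:6](C#N)=[N+:2]=[N-:9].FC(F)(F)[C:5]#[N:7]>>C[C@@:6]1(C#N)[N:2]=[N:9][N:7]=[C:5]1C(F)(F)F`, how far has each come at the transition state, and how high is the barrier?

For the frontier orbitals the two molecules need names: partner A is `C[C:6](C#N)=[N+:2]=[N-:9]`, which bears N2, C6 and N9, and partner B is `[N:7]#[C:5]C(F)(F)F`, which bears C5 and N7. Partner A has the HOMO of partner A at -6.7 eV at B3LYP-D3(BJ)/def2-SVP and the LUMO of partner A at -2.4 eV at B3LYP-D3(BJ)/def2-SVP. Partner B has the HOMO of partner B at -10.7 eV at B3LYP-D3(BJ)/def2-SVP and the LUMO of partner B at -0.9 eV at B3LYP-D3(BJ)/def2-SVP. Which occupied orbital stands nearer to the empty orbital of the other partner? The gap from the HOMO of partner A to the LUMO of partner B at B3LYP-D3(BJ)/def2-SVP, 5.8 eV, is smaller than the gap from the HOMO of partner B to the LUMO of partner A at B3LYP-D3(BJ)/def2-SVP, 8.3 eV.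

As drawn, from left to right, this step is a 1,3-dipolar cycloaddition of a diazo compound to a cyano group.

Which bonds have to change? Two bonds form, C6-C5 and N9-N7. Closing both makes a five-membered ring of C6, N2, N9, N7 and C5. C6 carries a methyl group and a cyano group, and C5 carries the trifluoromethyl group. C6-N2 drops to a single bond, and the triple bond C5-N7 ends as a double bond in the product.

How long are the forming bonds at the saddle point? The optimised structure has lengths of 2.02 Å for C6-C5 and 2.24 Å for N9-N7 at the transition state. In the product the same bonds show C6-C5 measuring 1.52 Å at the product end of the path and N9-N7 measuring 1.47 Å.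

The bond orders are of Wiberg's kind, in the IAO basis and the charges are IAO charges, at B3LYP-D3(BJ)/def2-SVP. How far has each forming bond come? The bond order of N9-N7 at the transition state, 0.29, is smaller than that of C6-C5, 0.42. C6-C5 has covered 44% of the way to its product bond order at the transition state, and N9-N7 has covered 29% of the way to its product bond order. On average the two forming bonds stand at 37% of their change in bond order. The bonds of the starting molecules show a bond order of 1.10 for C6-N2, a bond order of 2.47 for C5-N7 and a bond order of 2.40 for N2-N9. Where does the saddle point lie between the two ends of the path? The saddle point is early. How many stages does the path have? Along the path the bonds change in one stage.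

Which partner gives electrons on the way to the saddle point? Partner A has given up 0.21 e of charge at the transition state, and partner B has taken up 0.21 e of charge at the transition state. Inside partner B the calculation reports -0.16 e on N7 at the reactant end of the path and -0.24 e on N7 at the transition state.

How high is the barrier, and what does it cost to bend each partner into shape? The setting, unless another is named: electronic energy, ωB97M-V/def2-TZVP//B3LYP-D3(BJ)/def2-SVP, the gas phase, with a barrier measured from the separated molecules. The climb comes out as a 16.5 kcal/mol barrier at ωB97M-V/def2-TZVP//B3LYP-D3(BJ)/def2-SVP in the gas phase, in electronic energy, above the separated molecules. The electronic distortion energy of partner B at B3LYP-D3(BJ)/def2-SVP in the gas phase, 13.3 kcal/mol, is smaller than that of partner A, 22.7 kcal/mol. Against that cost stands an electronic interaction energy of -22.7 kcal/mol between the two distorted partners at the transition state at B3LYP-D3(BJ)/def2-SVP in the gas phase. Does a continuum medium move the barrier? The barrier, counted from the separated molecules, moves by 0.5 kcal/mol on the way from the gas phase into the SMD (solvation model based on density) continuum model of acetonitrile, at B3LYP-D3(BJ)/def2-SVP, in electronic energy: the two values count as about the same.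

Where does the step end? The path closes at `C[C@@]1(C#N)N=NN=C1C(F)(F)F`, with a reaction energy of -14.0 kcal/mol at ωB97M-V/def2-TZVP//B3LYP-D3(BJ)/def2-SVP in the gas phase, in electronic energy, between the separate, relaxed molecules of the two sides.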